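Which bonds have to be made and broken in this reaction: `CN(C)C(=O)[C:10]1=[CH:4][CH:7]=[CH:6][CH2:11][CH2:1]1.Cl[C:5]#[CH:3]>>CN(C)C(=O)[c:10]1[cH:4][cH:7][cH:6][cH:11][cH:1]1.Cl[CH:5]=[CH2:3]`? The step drawn here, read from left to right, is a transfer of two hydrogens from a cyclohexadiene to an alkyne, drawn as one step. Here is your answer, with each hydrogen named after the carbon it starts on: H11-C3 and H1-C5 form, H11-C11 and C1-H1 break. What does the ring of the starting diene look like? It has six members and two carbon-carbon double bonds, one between C10 and C4 and one between C7 and C6. C1 and C11 are its two methylene carbons, bonded to each other: C1 carries H1, and C11 carries H11. What sits next to them? C1 has C10 as its other ring neighbour, and C10 bears the dimethylamide group; C11 has C6. The other molecule is chloroethyne, with a triple bond between C3 and C5: C5 bears the chlorine, C3 a hydrogen. What is new at the end? The ring is now a benzene ring, with one hydrogen on each of C1 and C11. C3-C5 is now a double bond in chloroethene, where C5 bears chlorine and the former H1, and C3 bears two hydrogens, one of them the former H11. Barriers from the separated molecules, in electronic energy, in the gas phase, on geometries optimised at B3LYP-D3(BJ)/def2-SVP. From B3LYP/def2-SVP to B3LYP-D3(BJ)/def2-SVP this step's barrier goes from 27.6 kcal/mol to 20.7 kcal/mol: by -6.9 kcal/mol. The moves of 46 steps computed alike in its class have the median -5.3 kcal/mol; eight of ten of those steps lie between -6.9 kcal/mol and -4.4 kcal/mol: this step lies at the lower edge of that span. For a next step of this class computed alike, add the class's median to its barrier at B3LYP/def2-SVP and allow 1.6 kcal/mol either way for the barrier at B3LYP-D3(BJ)/def2-SVP: of the steps counted, eight of ten or more bear that out. This step's own barriers, 27.6 kcal/mol at B3LYP/def2-SVP and 20.7 kcal/mol at B3LYP-D3(BJ)/def2-SVP, differ by 6.9 kcal/mol; with the median added the sum reads 22.3 kcal/mol and misses by 1.6 kcal/mol: within the allowance. This step is itself among the 46 steps counted. B3LYP-D3(BJ)/def2-SVP puts this step's barrier too low: on the same geometries ωB97M-V/def2-TZVP gives 31.8 kcal/mol.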